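Two bonds are at stake in this step, `C[C:3]1(C)O[C:1](O)=[CH:2][C:9]1=[O:5]>>C[C:3]1(C)O[C:1]1(O)[CH:2]=[C:9]=[O:5]`. C3-C1 forms. C3-C9 breaks. By its class are meant the steps of two public data sets, computed anew, that share its pattern of bonds formed, broken and changed in order between the same elements.

What is the reactant? It is a neutral five-membered ring of four carbons and one oxygen, running C3, ring oxygen, C1, C2, C9 and back to C3. C1 and C2 are joined by a double bond, and C9 is a ketone carbon with O5 as its oxygen.

What sits at the reacting atoms? C3 bears two methyl groups and the ring oxygen, and its fourth bond goes to C9. C1 bears a hydroxyl group and the ring oxygen. C2 bears one hydrogen. C9 bears no hydrogen.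

What else has to change as drawn? C3 exchanges its bond to C9 for a bond to C1, and keeps its two methyl groups and the ring oxygen. C1-C2 drops to a single bond. C9-C2 rises to a double bond. The five-membered ring is opened by the loss of C3-C9.

What is new in the product? `C[C:3]1(C)O[C:1]1(O)[CH:2]=[C:9]=[O:5]` holds a three-membered ring of C3, C1 and the oxygen that both already shared. On C1, beside the hydroxyl group, hangs a ketene chain: C2 with its hydrogen, then C9, doubly bonded to C2 and to O5.

And at the saddle point? Four of the five labelled atoms, C1, C2, C3 and C9, form a ring there, and O5 stands outside it.

The geometries come from B3LYP-D3(BJ)/def2-SVP; the barriers, electronic energies in the gas phase, count from the minimum at the reactant end of the path. Between M06-2X/def2-TZVP and ωB97M-V/def2-TZVP this step's barrier moves by +1.0 kcal/mol: from 76.6 kcal/mol to 77.6 kcal/mol. The 808 steps of its class computed alike show +0.4 kcal/mol in the median for that change, eight of ten between -1.1 kcal/mol and +2.2 kcal/mol: this step lies inside that span. A small median move, +0.4 kcal/mol: what counts on a next step of this class computed alike is the allowance, 1.8 kcal/mol around the barrier at M06-2X/def2-TZVP with the median added: it held in eight of ten or more of these steps. For this step the sum is 77.0 kcal/mol and the barrier at ωB97M-V/def2-TZVP 77.6 kcal/mol: 0.6 kcal/mol apart, within the allowance; with nothing added the two barriers lie 1.0 kcal/mol apart; this step is itself among the 808 steps counted.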